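`C[N+:3]([C-:1](c1ccc(Br)cc1)[CH:8]=[CH2:7])=[CH2:2]`

The one change is the aryl group on C1: 4-bromophenyl in `C=C[C-](c1ccc(Br)cc1)[N+](=C)C`, 2-fluorophenyl in `C=C[C-](c1ccccc1F)[N+](=C)C`. Everything else in the two molecules is the same. I write out the bromo case with its labels and treat the fluoro case as its twin: `C[N+:3]([C-:1](c1ccc(Br)cc1)[CH:8]=[CH2:7])=[CH2:2]>>C[N:3]1[C:1](c2ccc(Br)cc2)=[CH:8][CH2:7][CH2:2]1`.

Now I read the bonds. C2 is the methylene end on N3. C7 is the methylene end of the vinyl arm on C1. A new bond C2-C7 forms. That closes a five-membered ring of N3, C1, C8, C7 and C2. N3-C2 drops to a single bond. C8-C7 drops to a single bond. C1-C8 rises to a double bond.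

Where does the change sit? The aryl group hangs on C1. C1 is one end of C1-C8, a bond that changes. It is no end of the new bond C2-C7: C8 stands between C1 and C7, and N3 stands between C1 and C2.

I have my questions now. Does swapping the aryl group move the barrier? In which direction, and by how much? Do the ends of the new bond carry different charges? Does the end of the step shift too?

The barrier comes next, and I fix the convention for it: barriers are counted from the reactant at its lowest located minimum; unless something else is named they are given in electronic energy, in the gas phase, at ωB97M-V/def2-TZVP//B3LYP-D3(BJ)/def2-SVP. In the calculation, going from the 2-fluorophenyl member to the 4-bromophenyl member lowers the barrier in electronic energy above the reactant at its lowest located minimum at ωB97M-V/def2-TZVP//B3LYP-D3(BJ)/def2-SVP in the gas phase by 1.5 kcal/mol, from 10.6 kcal/mol to 9.1 kcal/mol.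

I turn to the saddle point of each member. The charges are IAO charges and the bond orders are of Wiberg's kind, in the IAO basis, at B3LYP-D3(BJ)/def2-SVP. Where on the path does it stand? Here, the transition state is early in both members.

I take the new bond next. C2 and C7 are its two ends, and the aryl group is attached to neither of them. What charge does each end carry in the two members? The computed answer is that the two members are about the same in the charge on C2 and the charge on C7, all at the transition state.

I move on to where each step ends, the closed ring of `CN1CCC=C1c1ccc(Br)cc1` and of `CN1CCC=C1c1ccccc1F`. Comparing the two sides of each reaction, the reaction energy in electronic energy between the separate, relaxed molecules of the two sides at ωB97M-V/def2-TZVP//B3LYP-D3(BJ)/def2-SVP in the gas phase for the 4-bromophenyl member, -46.5 kcal/mol, is lower than that for the 2-fluorophenyl member, -44.7 kcal/mol.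

One question remains: how far does the barrier effect hang on the method? I go back to the method of the geometries. There, the barrier in electronic energy above the reactant at its lowest located minimum at B3LYP-D3(BJ)/def2-SVP in the gas phase for the 2-fluorophenyl member, 12.0 kcal/mol, is higher than that for the 4-bromophenyl member, 10.8 kcal/mol.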